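Which bonds have to be made and broken in `C/[CH:2]=[CH:7]/[CH-:5][N+:8](C1OCCO1)=[CH2:3]>>C[C@H:2]1[CH2:3][N:8](C2OCCO2)[CH:5]=[CH:7]1`, and what does its barrier tell me about a further step?

As drawn, from left to right, this step is a 1,5-electrocyclisation of a C-vinyl azomethine ylide.

One bond has to be made, C3-C2, and none has to be broken outright. C3 is the methylene end of the N8-C3 double bond in the reactant, and C2 is the alkene carbon that bears the methyl group. N8 carries a positive formal charge and a dioxolane ring, joined through the ring carbon between the two oxygen atoms. C5, bonded to N8 and C7, bears one hydrogen and a negative formal charge. As C3-C2 forms, N8-C3 drops to a single bond, C7-C2 drops to a single bond and C5-C7 rises to a double bond. The product is neutral, with a five-membered ring through C2, C3, N8, C5 and C7. In that ring, C2 holds the methyl group and one hydrogen, and it is a stereocentre drawn with one configuration.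

One level serves throughout, B3LYP-D3(BJ)/def2-SVP, and the energies are electronic; as its zero a barrier has the reactant at its lowest located minimum; a solvent model enters by single points alone, on the geometries optimised in the gas phase. For this step a barrier of 10.4 kcal/mol in a conductor-like polarizable continuum model of acetonitrile stands beside one of 10.2 kcal/mol in the SMD (solvation model based on density) continuum model of acetonitrile, and the shift is -0.2 kcal/mol. Across the 169 steps counted in this class, the median shift of the barrier is -0.5 kcal/mol; eight of ten lie between -0.6 kcal/mol and -0.3 kcal/mol; this step belongs to those counted and lies above that span. As for a further step of this class, take 0.5 kcal/mol off the value in the conductor-like model of acetonitrile, and the result estimates that step's barrier in the SMD model of acetonitrile, plus or minus 0.2 kcal/mol (so far does the span reach from its median); the margin speaks of the shift alone and leaves open whether either model is right. Taking this step as the case, 10.4 kcal/mol less 0.5 kcal/mol is 9.9 kcal/mol; the calculation in the SMD model of acetonitrile gives 10.2 kcal/mol; the gap, 0.3 kcal/mol, lies outside the margin; with nothing taken off the gap would be 0.2 kcal/mol: on this step the rule does worse than leaving the barrier as it is.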